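Student: How high is the barrier when the methylene carbon of this epoxide hops from carbon to nitrogen, and what does the saddle point look like?

Tutor: On seeing `C/[C:4](=[N:5]\N)[C@@:3]1(C)O[CH2:8]1>>C[C:4]1=[C:3](C)O[CH2:8][N:5]1N`, the forecaster thought of a shift of a saturated carbon from one terminus of a three-atom unit to the other. I will retell that reasoning before any number.

The forecaster reasoned that opening a three-membered ring should help the old bond to break. It thought that the ring oxygen would lend lone-pair support to the migrating carbon as that carbon detaches. The forecaster argued that the two methyl groups would stabilise positive character building on the carbon skeleton. It reasoned that the amino group on nitrogen should make that nitrogen a stronger nucleophile, and that this would draw the migrating carbon over. The forecaster pictured the migrating carbon as tied to both termini at once, and it expected both partial bonds to be long. It concluded that the transition state should be central. The forecaster judged that such a shift would carry a high intrinsic cost even with these helps, so it expected a barrier that is high without being prohibitive.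

Now read the drawn structures yourself. In the reactant `C/[C:4](=[N:5]\N)[C@:3]1(C)[CH2:8]O1`, C8 sits in a ring of three atoms with C3 and the oxygen, and C4 is double-bonded to N5. In the product `C[C:3]1=[C:4](C)[N:5](N)[CH2:8]O1`, the ring has five atoms. C3-C8 breaks and C8-N5 forms. C3-C4 rises to a double bond, and C4-N5 drops to a single bond. The reacting atoms C3, C4, N5 and C8 make up a ring of four atoms at the saddle point.

For the geometry there, the calculation gives 2.42 Å for C8-N5 and 1.98 Å for C3-C8 at the transition state. A word on definitions: charges are IAO charges and bond orders are Wiberg bond orders in the IAO basis, at B3LYP-D3(BJ)/def2-SVP on the data set's geometries. The calculation finds C3-C8 with a bond order of 0.49 at the transition state and C8-N5 with a bond order of 0.23. On how much of its change each bond has made: C3-C8 has made 49% of its change in bond order, and C8-N5 has made 21% of its change in bond order. For the pair, on average the two forming and breaking bonds stand at 35% of their change in bond order.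

Next the energies, with their convention: what follows is electronic energy at B3LYP-D3/TZVP in the gas phase wherever nothing else is named, with each barrier counted from the reactant as the data set optimised it on its own. The RGD1 data set gives the energies, at B3LYP-D3/TZVP; ours, on the set's geometries, are the bond orders and charges, at B3LYP-D3(BJ)/def2-SVP; the set assigned the saddle point to this reaction with a trained classifier, and it reports no path followed from it at a DFT level. The calculation gives a 52.7 kcal/mol barrier in electronic energy at B3LYP-D3/TZVP in the gas phase (above the reactant as the data set optimised it on its own). Between the two sides it gives a -5.5 kcal/mol reaction energy in electronic energy at B3LYP-D3/TZVP in the gas phase (between the molecules of the two sides, each as the data set optimised it on its own). For the way back it gives a reverse barrier in electronic energy at B3LYP-D3/TZVP in the gas phase (above the product as the data set optimised it on its own) that comes to 58.1 kcal/mol.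

Now the verdicts, item by item. On the forming bond: the blind forecast of 2.05 Å for C8-N5 at the transition state was 0.37 Å too short. On the breaking bond: the forecast of 2.15 Å for C3-C8 was 0.17 Å too long. On the position of the saddle point: the blind forecast that the transition state would be central does not hold: the transition state is early. On the barrier: the blind forecast of 38.0 kcal/mol for the barrier in electronic energy at B3LYP-D3/TZVP in the gas phase (above the reactant as the data set optimised it on its own) was 14.7 kcal/mol too low.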